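A: The forecaster saw the drawn structures, the list of changing bonds, the level and the medium. It saw no number from the calculation. The step is `[H]/N=C(/N)[CH:6](C)[CH:4](C)/[C-:1]=[O+]/[H]>>[H]/N=C(/N)[CH:6](C)/[C:1](O)=[CH:4]\C`.

B: What can anyone read from the drawing?

A: In the reactant C1 carries a formal negative charge and is doubly bonded to a protonated oxygen with a formal positive charge. C1 is bonded to C4. C4 bears a methyl group and is bonded to C6. C6 bears another methyl group and the amidine carbon. Between reactant and product C6-C1 forms and C6-C4 breaks. In the product C1 bears the hydroxyl group and is doubly bonded to C4. The three reacting atoms form a ring of three at the saddle point.

B: How did the forecaster get from there to a barrier?

A: The forecaster pictured C1 as a carbene carbon with an empty orbital that receives the migrating C6. It reasoned that the amidine group and the methyl group on C6 would support positive charge on C6, and that this should bring the barrier down, but it was mistaken about the amidine, which is bonded through its carbon and withdraws electrons. The forecaster argued that the hydroxyl oxygen feeds the same empty orbital, so that C1 would be a poorer receiver and the barrier should go up. It thought that the two effects would balance.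

B: And the geometry?

A: The forecaster judged the enol to be more stable than the reactant by a wide margin. It reasoned that the saddle point should therefore look like the reactant. The breaking bond was expected to be only a little stretched, and the forming contact was expected to be long.

B: Then the saddle point itself. What are the lengths?

A: The calculation gives lengths of 1.99 Å for C6-C1 and 2.03 Å for C6-C4 at the transition state.

B: And the bond orders?

A: A word on terms: by bond order is meant the Wiberg bond order in the IAO basis, by charge the IAO charge, at B3LYP-D3(BJ)/def2-SVP on the data set's geometries. The calculation gives a C6-C1 bond order of 0.42 at the transition state and a C6-C4 bond order of 0.46. The third edge of the ring shows a C1-C4 bond order of 1.37. On the share of the change: on average the two forming and breaking bonds stand at 47% of their change in bond order.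

B: Does C6 carry positive charge there?

A: The calculation gives C6 with a charge of -0.08 e, beside C1 with a charge of -0.09 e. By this measure the forecaster's expectation of positive charge on C6 does not hold.

B: Now the energies. By which convention?

A: Here energies are given in electronic energy at B3LYP-D3/TZVP in the gas phase, unless something else is named, and a barrier is counted from the reactant as the data set optimised it on its own. The energies are the RGD1 data set's own, at B3LYP-D3/TZVP; the set assigned the saddle point to this reaction with a trained classifier and reports no path followed from it at a DFT level; bond orders and charges are ours, at B3LYP-D3(BJ)/def2-SVP on the data set's geometries.

B: How high is the climb?

A: The calculation gives a 33.7 kcal/mol barrier in electronic energy at B3LYP-D3/TZVP in the gas phase (above the reactant as the data set optimised it on its own).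

B: And the two sides against each other?

A: The calculation gives a reaction energy in electronic energy at B3LYP-D3/TZVP in the gas phase (between the molecules of the two sides, each as the data set optimised it on its own) that comes to -46.2 kcal/mol. For the way back it gives a 79.9 kcal/mol reverse barrier in electronic energy at B3LYP-D3/TZVP in the gas phase (above the product as the data set optimised it on its own).

B: Then item by item. The barrier?

A: On the barrier: the blind forecast of 20.0 kcal/mol for the barrier in electronic energy at B3LYP-D3/TZVP in the gas phase (above the reactant as the data set optimised it on its own) came out 13.7 kcal/mol too low.

B: The forming bond?

A: On C6-C1: the blind forecast of 2.05 Å for C6-C1 at the transition state came out 0.06 Å too long, which counts as a hit.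

B: The breaking bond?

A: On C6-C4: the forecast of 1.75 Å for C6-C4 came out 0.28 Å too short.

B: And the position of the saddle point?

A: On its position: the blind forecast that the transition state would be early does not hold: the transition state is central.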